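The reactant `C[C:2]1=[CH:8][C:6]2(C)C(C[C:4]2=O)O1` is bicyclic. C6 is a ring-fusion carbon that carries a methyl group and is bonded to the carbonyl carbon C4 on one side and to the alkene carbon C8 on the other. C8 bears a hydrogen and is doubly bonded to C2, which holds a methyl group and the ring oxygen. C4 belongs to a four-membered ketone ring; C2, C8 and C6 belong to a five-membered ring that contains the oxygen.

What has to change to reach `C[C:2]12OC(C[C:4]1=O)[C:6](C)=[CH:8]2`? The carbonyl carbon moves from one end of the three-carbon unit C6, C8, C2 to the other end. C4-C6 breaks. C2-C4 forms. C6-C8 rises to a double bond, and C2-C8 drops to a single bond. In the product C2 is the quaternary carbon, joined to oxygen, methyl, C8 and the carbonyl carbon, while C6 is now an alkene carbon that keeps its methyl group.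

What does the saddle point look like? The reacting atoms C2, C4, C6 and C8 form a ring of four atoms there, with the acyl carbon C4 placed between the two ends of the three-carbon unit.

How high does this saddle point lie, and how does the answer depend on the level at which the energy is evaluated? A convention comes before any energy: the level is B3LYP-D3(BJ)/def2-SVP in the gas phase and the energies are given in electronic energy, unless something else is named; a barrier is counted from the minimum at the reactant end of the path. The saddle point and the minima on both sides were optimised at that level, and each other level is a single point on those structures.

At the level of the geometries, the step has a 52.6 kcal/mol barrier in electronic energy above the minimum at the reactant end of the path at B3LYP-D3(BJ)/def2-SVP in the gas phase. The two minima are separated by a reaction energy in electronic energy between the minima at the two ends of the path at B3LYP-D3(BJ)/def2-SVP in the gas phase that comes to -1.8 kcal/mol.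

What remains when the dispersion term is left out? The computed result is a 52.9 kcal/mol barrier in electronic energy above the minimum at the reactant end of the path at B3LYP/def2-SVP//B3LYP-D3(BJ)/def2-SVP in the gas phase. Put as a difference, at B3LYP-D3(BJ)/def2-SVP, in electronic energy, the D3(BJ) dispersion term moves the barrier, counted from the minimum at the reactant end of the path, by 0.3 kcal/mol, which counts as about the same. For the two ends of the path this level yields a reaction energy in electronic energy between the minima at the two ends of the path at B3LYP/def2-SVP//B3LYP-D3(BJ)/def2-SVP in the gas phase that comes to -1.0 kcal/mol.

What does the next level in the series give for the same step? It gives a 55.4 kcal/mol barrier in electronic energy above the minimum at the reactant end of the path at M06-2X/def2-TZVP//B3LYP-D3(BJ)/def2-SVP in the gas phase. As for the difference, set against B3LYP-D3(BJ)/def2-SVP, M06-2X/def2-TZVP//B3LYP-D3(BJ)/def2-SVP raises the barrier, counted from the minimum at the reactant end of the path, by 2.8 kcal/mol, both in electronic energy in the gas phase. Between the two minima there is a reaction energy in electronic energy between the minima at the two ends of the path at M06-2X/def2-TZVP//B3LYP-D3(BJ)/def2-SVP in the gas phase that comes to -3.3 kcal/mol.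

And the remaining level? Here the calculation finds a 57.4 kcal/mol barrier in electronic energy above the minimum at the reactant end of the path at ωB97M-V/def2-TZVP//B3LYP-D3(BJ)/def2-SVP in the gas phase, along with a reaction energy in electronic energy between the minima at the two ends of the path at ωB97M-V/def2-TZVP//B3LYP-D3(BJ)/def2-SVP in the gas phase that comes to -3.9 kcal/mol. For the barrier, set against B3LYP-D3(BJ)/def2-SVP, ωB97M-V/def2-TZVP//B3LYP-D3(BJ)/def2-SVP raises the barrier, counted from the minimum at the reactant end of the path, by 4.9 kcal/mol, both in electronic energy in the gas phase.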